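How high is the climb from these two molecules to their product, and where does the step end? The step is drawn as `CC(=O)O/[CH:8]=[CH:3]/[CH:6]=[CH:7]/C.FC(F)(F)[CH:2]=[O:4]>>CC(=O)O[C@H:8]1[CH:3]=[CH:6][C@@H:7](C)[O:4][C@H:2]1C(F)(F)F`. The step drawn here, read from left to right, is a hetero-Diels-Alder reaction of a diene with a heterodienophile. Partner A is `C/[CH:7]=[CH:6]/[CH:3]=[CH:8]/OC(C)=O`, which bears C3, C6, C7 and C8, and partner B is `[O:4]=[CH:2]C(F)(F)F`, which bears C2 and O4.

First, what can be read off the structures. The chain of partner A runs C8, C3, C6, C7. C8 carries the acetoxy group and C7 a methyl group, while C2 of partner B carries the trifluoromethyl group. Two bonds have to form, C8-C2 and C7-O4, and they close a ring of six atoms: C8, C3, C6, C7, O4 and C2. C8-C3, C6-C7 and C2-O4 each drop to a single bond, and C3-C6 rises to a double bond. That leaves several things open. How far has each new bond come at the transition state? Which partner gives electrons? What does it cost to bend each partner into shape?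

Geometry has to be known first. The transition state computed here is endo, and its reacting atoms form a ring of six. The optimised structure has 2.07 Å for C8-C2 and 2.05 Å for C7-O4 at the transition state. Those lengths stand against C8-C2 at 1.54 Å at the product end of the path and C7-O4 at 1.43 Å.

A length leaves open how much bond is present, and a second measure is needed. Here by bond order is meant the Wiberg bond order in the IAO basis, by charge the IAO charge, at B3LYP-D3(BJ)/def2-SVP. The bond order of C8-C2 at the transition state, 0.44, is larger than that of C7-O4, 0.32. C8-C2 stands at 45% of its change in bond order at the transition state, and C7-O4 stands at 34% of its change in bond order. The two forming bonds have made 39% of their change in bond order on average. What of the bonds that only change their order? The saddle point carries a C2-O4 bond order of 1.45, along with a C3-C6 bond order of 1.44. Is this point nearer the starting molecules or the product, and does the path pass through any intermediate? The saddle point is early, and along the path the bonds change in one stage.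

Which way does the electron density travel? Partner A has given up 0.30 e of charge at the transition state, and partner B has taken up 0.30 e of charge at the transition state.

Energies come next, and their convention has to be fixed: the level is ωB97M-V/def2-TZVP//B3LYP-D3(BJ)/def2-SVP in the gas phase, the energies are given in electronic energy and a barrier is counted from the separated molecules, unless something else is named. Which pair of frontier orbitals stands closer? The gap from the HOMO of partner A to the LUMO of partner B at B3LYP-D3(BJ)/def2-SVP, 3.8 eV, is smaller than the gap from the HOMO of partner B to the LUMO of partner A at B3LYP-D3(BJ)/def2-SVP, 7.3 eV. What does the bending cost? The electronic distortion energy of partner B at B3LYP-D3(BJ)/def2-SVP in the gas phase, 14.6 kcal/mol, is smaller than that of partner A, 24.8 kcal/mol. What do the bent partners gain from each other? The calculation finds an electronic interaction energy of -31.5 kcal/mol between the two distorted partners at the transition state at B3LYP-D3(BJ)/def2-SVP in the gas phase.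

Now the opening question. The calculation gives a 14.5 kcal/mol barrier in electronic energy above the separated molecules at ωB97M-V/def2-TZVP//B3LYP-D3(BJ)/def2-SVP in the gas phase. Where does the step end? It ends at a reaction energy of -32.4 kcal/mol in electronic energy between the separate, relaxed molecules of the two sides at ωB97M-V/def2-TZVP//B3LYP-D3(BJ)/def2-SVP in the gas phase.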